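`O=[C:3]=[CH:7]Cl.O=[C:8]=[CH:1]Cl`

Look at what is drawn before you look at any number. Two ketenes meet here: in the chloro member `O=C=CCl` with `O=C=CCl`, and in the tert-butyl member `CC(C)(C)[CH:7]=[C:3]=O` with that same chloroketene. Each ketene has a central carbonyl carbon, C3 in one molecule and C8 in the other, and a terminal carbon, C7 and C1 respectively. C1 carries chlorine in both members. What has been changed? One group, the one on C7: chlorine in one member, tert-butyl in the other. Where does it sit? Directly on an atom that gains a bond. C7-C8 forms, and C3-C1 forms. The product as drawn is a four-membered ring with two carbonyl groups.

What would you expect from the structures alone? The forecaster reasoned that C7 would attack C8, with the chloroketene around C8 as the fixed electrophilic half. The forecaster thought that chlorine on C7 would pull electron density from that carbon and leave it a poorer nucleophile. Two electron-poor ketenes should make a mismatched pairing. A tert-butyl group on C7 should release electrons and favour the attack on C8. The forecaster assumed that repulsion around that group would eat part of the advantage. The forecaster concluded that the tert-butyl member would have the lower barrier and guessed a size for the gap.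

Unless something else is named, an energy here is an electronic energy at ωB97M-V/def2-TZVP on geometries from B3LYP-D3(BJ)/def2-SVP in the gas phase, and a barrier is counted from the separated molecules. The blind forecast that the tert-butyl member would have the lower barrier holds: the barrier in electronic energy above the separated molecules at ωB97M-V/def2-TZVP//B3LYP-D3(BJ)/def2-SVP in the gas phase for the tert-butyl member, 10.4 kcal/mol, is lower than that for the chloro member, 15.5 kcal/mol. On the size of the gap, the blind forecast of 2.0 kcal/mol for the gap by which the tert-butyl member would lie below the other, both barriers taken in electronic energy above the separated molecules at ωB97M-V/def2-TZVP//B3LYP-D3(BJ)/def2-SVP in the gas phase, came out 3.1 kcal/mol too small. Now go from one member to the other: the barrier in electronic energy above the separated molecules at ωB97M-V/def2-TZVP//B3LYP-D3(BJ)/def2-SVP in the gas phase of the tert-butyl member lies 5.1 kcal/mol below that of the chloro member.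

Next, look into each transition state and judge it for yourself. The change sits on C7. The bond to ask about is C7-C8. C7-C8 at the transition state of the chloro member, 1.80 Å, is longer than that bond at the transition state of the tert-butyl member, 1.69 Å. What about the other forming bond, C3-C1? C3-C1 at the transition state of the tert-butyl member, 2.67 Å, is shorter than that bond at the transition state of the chloro member, 2.77 Å.

How far has each bond come? By bond order is meant the Wiberg bond order in the IAO basis, at B3LYP-D3(BJ)/def2-SVP. At the transition state of the chloro member, C7-C8 is further along than C3-C1, and C7-C8 is further along than C3-C1 at the transition state of the tert-butyl member. Now take the two forming bonds as a pair: the mean share of their change in bond order that the two forming bonds have made at the transition state of the tert-butyl member, 42%, is larger than that at the transition state of the chloro member, 35%. How evenly do they change? The synchronicity at the transition state of the chloro member, 0.30, and that at the transition state of the tert-butyl member, 0.27, are about the same. And where on the path does each saddle point stand? The transition state of the chloro member is early, while the transition state of the tert-butyl member is central.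

Where does each step end? The reaction energy in electronic energy between the separate, relaxed molecules of the two sides at ωB97M-V/def2-TZVP//B3LYP-D3(BJ)/def2-SVP in the gas phase for the chloro member, -32.5 kcal/mol, and that for the tert-butyl member, -32.9 kcal/mol, are about the same.

Does the C7-C8 distance at the transition state go along with the barrier here?

In this pair the lower barrier in electronic energy above the separated molecules at ωB97M-V/def2-TZVP//B3LYP-D3(BJ)/def2-SVP in the gas phase goes with the shorter C7-C8 distance at the transition state.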